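Bonds to make in `CC(=O)[C:2]#[N+:7][N-:3]C.Fc1cc(F)cc([C:1]#[N:9])c1>>CC(=O)[c:2]1[n:7][n:3](C)[c:1](-c2cc(F)cc(F)c2)[n:9]1`: C2-N9 and N3-C1. Bonds to break outright: none as drawn.

The step drawn here, read from left to right, is a 1,3-dipolar cycloaddition of a nitrile imine to a nitrile.

The nitrile imine is an open chain. An acetyl group is attached to C2, C2 is triple-bonded to N7, N7 is singly bonded to N3, and N3 carries a methyl group. Its formal charges are drawn as plus on N7 and minus on N3, with no net charge on the molecule. The nitrile partner is a benzene ring with a cyano group, C1 triple-bonded to N9, and two fluorine atoms, each meta to the ring carbon that holds C1. C1 has that ring carbon as its one substituent, and N9 is the bare end of the group.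

The pairing is C2 to N9, the acetyl-bearing carbon to the cyano nitrogen, and N3 to C1, the methyl-bearing nitrogen to the cyano carbon. C2-N7 and N9-C1 are drawn triple on the left and are ring bonds on the right. The product is neutral as drawn, and what is new in it is a five-membered triazole ring of C2, N7, N3, C1 and N9, with the acetyl group on C2, the methyl group on N3 and the difluorophenyl group on C1.

In this class two molecules meet at the saddle point; its barriers here are measured from the separated molecules, at B3LYP-D3(BJ)/def2-SVP, on that level's own geometries and harmonic frequencies, each gas ideal at 1 atm, 298.15 K. Zero-point energy, thermal enthalpy and entropy all change on the way up; the first two changes, and minus the temperature times the third, make the electronic barrier a free energy of activation. In free energy the barrier of this step reads 15.1 kcal/mol, in electronic energy 2.0 kcal/mol: they differ by the correction, +13.1 kcal/mol. By itself the entropy term is +12.7 kcal/mol: two molecules that moved freely are one unit at the saddle point, and that motion is now vibration. Four in five of 39 counted steps of the class show a correction from +12.2 kcal/mol to +14.0 kcal/mol, median +13.2 kcal/mol; this step's correction lies inside that range. The rule to carry over: electronic barrier plus 13.2 kcal/mol gives the barrier in free energy, within 1.0 kcal/mol for at least four in five counted steps. The rule's answer for this step is 15.2 kcal/mol, the calculated barrier 15.1 kcal/mol; they part by 0.1 kcal/mol: inside the margin.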